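Bonds to make and break in `F[C:9]F.C[C:8](C1CC1)=[CH2:5]>>C[C@:8]1(C2CC2)[C:9](F)(F)[CH2:5]1`: C9-C5 and C9-C8 have to form, and no bond has to be cut outright. As drawn, from left to right, this step is an addition of a singlet carbene to an alkene (cyclopropanation). On the left stand two molecules. C9 is the carbene carbon of difluorocarbene, `F[C:9]F`, and carries two fluorines and nothing else. The alkene `[CH2:5]=[C:8](C)C1CC1` has its double bond between C8 and C5. C5 is a methylene end with two hydrogens; C8 carries a methyl group and a cyclopropyl ring. On the right stands one molecule, `C[C@@:8]1(C2CC2)[CH2:5][C:9]1(F)F`, a cyclopropane with both fluorines on C9. Its new three-membered ring is made of C5, C8 and C9. C5-C8 drops to a single bond. In the product as drawn, C8 is a stereocentre, bearing the methyl group, the cyclopropyl ring, C5 and C9. A reaction energy is the difference between the separate, relaxed molecules of the two sides; the energies are electronic, in the gas phase; one set of geometries, optimised at B3LYP-D3(BJ)/def2-SVP, serves both levels. This step's reaction energy reads -55.0 kcal/mol at B3LYP-D3(BJ)/def2-SVP and -49.9 kcal/mol at ωB97M-V/def2-TZVP; that is a shift of +5.1 kcal/mol. Within the class, over 134 counted steps, the median shift is +5.1 kcal/mol, with eight of ten between +3.1 kcal/mol and +5.7 kcal/mol; among those counted, this step lies inside that span. For a further step in this class, the reaction energy at ωB97M-V/def2-TZVP is estimated as the one at B3LYP-D3(BJ)/def2-SVP plus 5.1 kcal/mol, with a margin of 2.0 kcal/mol, as far as that span reaches from the median; such a margin covers the move from one level to the other and says nothing of the error left at the second. Worked on this step, -55.0 kcal/mol plus 5.1 kcal/mol makes -49.9 kcal/mol: the value at ωB97M-V/def2-TZVP, to the tenth.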